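I start with what is drawn. Here are `[CH2:2]=[CH:9][O:3][CH2:6]/[CH:8]=[CH:5]/C[Si](C)(C)C` and `[CH2:2]=[CH:9][O:3][CH2:6]/[CH:8]=[CH:5]/CC#N`. Each is an ether with a vinyl group on O3 and an allyl chain on its other side. Only the group on C5 differs: (trimethylsilyl)methyl in one member, cyanomethyl in the other. That group reaches C5 through one methylene carbon. C5 is an atom that gains a bond. C2-C5 forms and O3-C6 breaks. C9-O3 rises to a double bond, and C6-C8 rises to a double bond. C2-C9 drops to a single bond, and C8-C5 drops to a single bond. I count six reacting atoms in the ring, and the transition state is a chair in both members.

I turn to the forecaster. The forecaster reasoned that the carbon-oxygen bond would break ahead of the new bond. It expected partial positive charge on the allyl part at the transition state. It thought the carbon-silicon bond of the (trimethylsilyl)methyl group would feed electrons into that part and lower the barrier. It expected the cyano group to pull electrons away and raise the barrier. The forecaster concluded that the two effects would push apart. It guessed the (trimethylsilyl)methyl member would have the lower barrier by a clear gap.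

Unless something else is named, an energy here is an electronic energy at ωB97M-V/def2-TZVP on geometries from B3LYP-D3(BJ)/def2-SVP in the gas phase, and a barrier is counted from the reactant at its lowest located minimum. The blind forecast that the (trimethylsilyl)methyl member would have the lower barrier holds: the barrier in electronic energy above the reactant at its lowest located minimum at ωB97M-V/def2-TZVP//B3LYP-D3(BJ)/def2-SVP in the gas phase for the (trimethylsilyl)methyl member, 32.7 kcal/mol, is lower than that for the cyanomethyl member, 34.5 kcal/mol. On the size of the gap, the blind forecast of 2.5 kcal/mol for the gap by which the (trimethylsilyl)methyl member would lie below the other, both barriers taken in electronic energy above the reactant at its lowest located minimum at ωB97M-V/def2-TZVP//B3LYP-D3(BJ)/def2-SVP in the gas phase, came out 0.7 kcal/mol too large, which counts as a hit. I note the difference between the two members: the barrier in electronic energy above the reactant at its lowest located minimum at ωB97M-V/def2-TZVP//B3LYP-D3(BJ)/def2-SVP in the gas phase of the (trimethylsilyl)methyl member lies 1.8 kcal/mol below that of the cyanomethyl member.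

Now the transition states, one bond at a time. The group stands on C5. The next bond to ask about is C2-C5. The calculation has a C2-C5 distance of 2.37 Å at the transition state of the (trimethylsilyl)methyl member against a C2-C5 distance of 2.34 Å at the transition state of the cyanomethyl member. I move to the bond that breaks, O3-C6. O3-C6 at the transition state of the cyanomethyl member, 1.93 Å, is shorter than that bond at the transition state of the (trimethylsilyl)methyl member, 1.97 Å.

Now I weigh the two bonds inside each member. By bond order is meant the Wiberg bond order in the IAO basis, at B3LYP-D3(BJ)/def2-SVP. At the transition state of the (trimethylsilyl)methyl member, C2-C5 is less advanced than O3-C6, and O3-C6 is further along than C2-C5 at the transition state of the cyanomethyl member. Across the pair, the two members are about the same in the share of its change in bond order that C2-C5 has made and the share of its change in bond order that O3-C6 has made, all at the transition state. And the place of the saddle point on the path? The transition state is central in both members.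

Where does the step end? The reaction energy in electronic energy between the separate, relaxed molecules of the two sides at ωB97M-V/def2-TZVP//B3LYP-D3(BJ)/def2-SVP in the gas phase for the cyanomethyl member, -18.1 kcal/mol, is lower than that for the (trimethylsilyl)methyl member, -13.5 kcal/mol. I finish on the level that built the geometries, where the barrier in electronic energy above the reactant at its lowest located minimum at B3LYP-D3(BJ)/def2-SVP in the gas phase for the (trimethylsilyl)methyl member, 27.4 kcal/mol, is lower than that for the cyanomethyl member, 29.4 kcal/mol.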